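The problem as it is set: take the step `C[C@H:6]([CH:1]=O)[C@@H:3](C)[CH:7]=O>>C/[CH:6]=[CH:3]\C.O=[CH:1][CH:7]=O`. How high is the barrier above the reactant, and which of the bonds C7-C1 and C3-C7 is further along at the transition state?

The RGD1 data set gives the saddle point and the energies: electronic energies at B3LYP-D3/TZVP in the gas phase, each side as the set optimised it, each molecule on its own. Ours, on the set's geometries, are the bond orders (Wiberg, IAO basis) and the IAO charges, at B3LYP-D3(BJ)/def2-SVP. The set assigned the saddle point to this reaction with a trained classifier, and it reports no path followed from it at a DFT level.

Which bonds change? In the reactant `C[C@H:6]([CH:1]=O)[C@@H:3](C)[CH:7]=O` each of the two neighbouring carbons C6 and C3 carries a methyl group and an aldehyde group. In the products the aldehyde carbons are bonded to each other. C3-C7 breaks and C6-C1 breaks, C7-C1 forms, and C3-C6 rises to a double bond. The products are `C/C=C\C` and `O=CC=O`.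

What kind of transition state is this? The four reacting atoms C6, C3, C7 and C1 close a ring of four.

What would one say from the structures alone? The forecaster reasoned that a four-centre reorganisation of this kind has no favourable orbital overlap. It reasoned that two strong single bonds are cut at once, so the barrier should be very high. The forecaster thought that the carbonyl groups would ease the cost only somewhat. It expected the breaking C3-C7 bond to be long at the transition state, and it expected the forming C7-C1 bond to be somewhat shorter.

How high is the barrier? The calculation gives a barrier of 71.6 kcal/mol above the reactant. On this height: the blind forecast of 68.0 kcal/mol for the barrier lies 3.6 kcal/mol under the calculated value. For the two sides the calculation gives a reaction energy that comes to 28.2 kcal/mol. The way back has a reverse barrier of 43.4 kcal/mol above the separate products.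

How long are the changing bonds at the saddle point? The calculation gives 1.81 Å for C7-C1 and 1.68 Å for C3-C7 and 2.26 Å for C6-C1 at the transition state. On the forming bond: the forecast of 2.05 Å for C7-C1 is 0.24 Å longer than the calculated value. On the breaking bond at C3: the forecast of 2.20 Å for C3-C7 is 0.52 Å longer than the calculated value.

How far has each of the two bonds in question come? In shares of the change, C7-C1 has made 59% of its change in bond order, and C3-C7 has made 29% of its change in bond order.

The answer: a barrier of 71.6 kcal/mol above the reactant at B3LYP-D3/TZVP; C7-C1 further along than C3-C7 at the transition state.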